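In `C#[C:3][O:2][N:5]=[CH2:6]>>C#[C:3][N+:5]([O-:2])=[CH2:6]`, N5-C3 forms and O2-C3 breaks. This step is classed by the bonds that change in it: a carbon-nitrogen bond forms and a carbon-oxygen bond breaks; the other members are steps that start from one molecule, taken from two public data sets and computed anew, that share this pattern. Of a structure only the changing bonds, and which of them have an atom in common, decide on membership; 10 non-hydrogen atoms is the largest member's size.

The starting molecule is the oxime of formaldehyde with an ethynyl group on its oxygen. Its chain of heavy atoms runs from the terminal alkyne carbon through C3 to O2, then N5, then C6. C3 is the inner alkyne carbon: it has the triple bond on one side and O2 on the other, and it bears no hydrogen. O2 links C3 to N5, and neither O2 nor N5 carries a formal charge. N5 is joined to C6 by a double bond, and C6 is a methylene end with two hydrogens. The step starts from this one molecule and ends in one isomer of it, with the ethynyl group on N5 in place of O2. The product is a nitrone with N5-C3 as its new bond: N5 now bears three neighbours, C3, O2 and C6, and a formal positive charge, while O2 is bound to N5 alone and bears a formal negative charge. At the saddle point three of the four labelled atoms form a ring, and the fourth lies outside it.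

The two barriers told here count from the minimum at the reactant end of the path; in this class one molecule passes through the saddle point; all at B3LYP-D3(BJ)/def2-SVP in the gas phase, the geometries and harmonic frequencies too. The zero-point energy is the vibrational energy left at absolute zero; the saddle point's share less the starting point's is added to the electronic barrier. For this step the calculation gives 60.6 kcal/mol in electronic energy and 58.7 kcal/mol with zero-point energy: its correction is -1.9 kcal/mol. 111 steps of the class are counted: their median correction is -1.9 kcal/mol, and four of five run from -2.2 kcal/mol to -1.4 kcal/mol; this step's correction lies inside that range. A margin of 0.5 kcal/mol around the electronic barrier less 1.9 kcal/mol took in at least four in five of these steps: keep it for a further step. 60.6 kcal/mol less 1.9 kcal/mol leaves 58.7 kcal/mol; computed: 58.7 kcal/mol; the gap, 0.0 kcal/mol, lies inside the margin.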